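Student: Which number is "the barrier" of this step?

Tutor: Start with the drawing: `CCC[N@H+:5](C)[BH3-:8].C[CH:4]=[O:2]>>CCC[N:5](C)[BH2:8].C[CH2:4][OH:2]`. In the left-hand molecule, N5 carries a propyl group, a methyl group, the hydrogen H5 and the boron B8, and it has a formal positive charge. B8 has a formal negative charge and carries H8 and two further hydrogens. So the two hydrogens that move sit on neighbouring atoms. In the partner, `C[CH:4]=[O:2]`, C4 bears a methyl group and a hydrogen and is double-bonded to O2.

Two bonds form, H5-O2 and H8-C4, and two break, H5-N5 and B8-H8. C4-O2 drops to a single bond. The step drawn here, read from left to right, is a transfer of two hydrogens from an amine borane to a carbonyl group.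

So how high is the climb to the saddle point? Does that height stay put when the kind of energy changes? And from which starting point is it counted?

What follows is electronic energy at ωB97M-V/def2-TZVP on geometries from B3LYP-D3(BJ)/def2-SVP in the gas phase, with each barrier counted from the separated molecules, wherever nothing else is named. On that footing, the climb comes out as an 8.1 kcal/mol barrier at ωB97M-V/def2-TZVP//B3LYP-D3(BJ)/def2-SVP in the gas phase, in electronic energy, above the separated molecules.

Now walk through the kinds of energy. Zero-point energy comes first, with a 7.5 kcal/mol barrier at ωB97M-V/def2-TZVP//B3LYP-D3(BJ)/def2-SVP in the gas phase, in electronic energy with zero-point energy, above the separated molecules. Then comes a 6.8 kcal/mol barrier at ωB97M-V/def2-TZVP//B3LYP-D3(BJ)/def2-SVP in the gas phase, in enthalpy, above the separated molecules. The next kind brings a 19.2 kcal/mol barrier at ωB97M-V/def2-TZVP//B3LYP-D3(BJ)/def2-SVP in the gas phase, in free energy (harmonic, 1 atm), above the separated molecules.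

The treatment of low modes after Grimme gives each vibration an entropy between that of a harmonic oscillator and that of a free rotor, closer to the rotor the softer the vibration, while zero-point energy and enthalpy stay harmonic. With it, the saddle point stands at a 19.9 kcal/mol barrier at ωB97M-V/def2-TZVP//B3LYP-D3(BJ)/def2-SVP in the gas phase, in free energy (low modes after Grimme, 1 atm), above the separated molecules.

The standard state is the last choice on our list. Changing it gives a 17.3 kcal/mol barrier at ωB97M-V/def2-TZVP//B3LYP-D3(BJ)/def2-SVP in the gas phase, in free energy (harmonic, 1 M), above the separated molecules. The same change with the Grimme treatment gives an 18.0 kcal/mol barrier at ωB97M-V/def2-TZVP//B3LYP-D3(BJ)/def2-SVP in the gas phase, in free energy (low modes after Grimme, 1 M), above the separated molecules.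

What about the zero itself? The two partners can also be taken as the complex that they form, and then the count starts there. That start gives a 17.4 kcal/mol barrier at ωB97M-V/def2-TZVP//B3LYP-D3(BJ)/def2-SVP in the gas phase, in electronic energy, above the complex of the two partners. In free energy, the same start gives an 18.4 kcal/mol barrier at ωB97M-V/def2-TZVP//B3LYP-D3(BJ)/def2-SVP in the gas phase, in free energy (harmonic, 1 M), above the complex of the two partners.

The step ends at `BN(C)CCC` and `CCO`. The path has a -13.8 kcal/mol reaction energy at B3LYP-D3(BJ)/def2-SVP in the gas phase, in electronic energy, between the minima at the two ends of the path. It also has a -14.0 kcal/mol reaction energy at ωB97M-V/def2-TZVP//B3LYP-D3(BJ)/def2-SVP in the gas phase, in electronic energy, between the minima at the two ends of the path.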